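The first thought on seeing the structures goes to the reaction as drawn: `c12ccccc1nc(n2C(=O)/[CH:3]=[CH:4]/c1ccccc1)-c1ccc(cc1)OC.C1[CH:8]=[CH:5][CH:7]=[CH:1]1>>c12c(cccc1)nc(n2C([C@H:3]1[C@@H:8]2[CH:5]=[CH:7][C@H:1]([C@@H:4]1c1ccccc1)C2)=O)-c1ccc(OC)cc1`. The forecaster thought that the cyclopentadiene would add across the alkene of the substrate. Read left to right, the step is a Diels-Alder reaction.

In the substrate, C3 and C4 are the alkene carbons, with the carbonyl group on C3 and the phenyl group on C4. In the cyclopentadiene, C1 and C8 are the ends of the diene. In the product, C4-C1 and C3-C8 are new bonds, C3-C4, C1-C7 and C5-C8 become single bonds, and C7-C5 turns into a double bond.

The forecaster had the structures, the changing bonds, the method and what was asked, and no number. The forecaster reasoned that the carbonyl group would activate the alkene. It thought that the lone pair of the neighbouring nitrogen would be partly tied up in the benzimidazole ring. That should make the acyl group a better acceptor than an ordinary amide. In the forecaster's view the acceptor orbital should drop in energy and carry its largest coefficient on C4. The forecaster reasoned that C4-C1 should therefore be the shorter of the two forming bonds.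

The forecaster reasoned that the phenyl group on C4 would work against this. That group would add hindrance at C4 and would give up its conjugation with the alkene as C4 pyramidalised. It might also stabilise developing character at C4. The forecaster concluded that the two forming bonds should differ only moderately in length.

For the barrier, the forecaster reasoned from acrylate-type dienophiles with cyclopentadiene. It expected the phenyl group to raise the barrier through lost conjugation and hindrance. It also thought that attraction between the large aryl and benzimidazole surfaces and the diene would help the electronic energy in the gas phase. It assumed that such an energy would count no entropy penalty. The forecaster concluded that its barrier would come from the balance of these effects.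

Both energies and geometries were taken from OrbMol v2, which is a neural network potential. The potential mimics ωB97M-V/def2-TZVPD. Geometries and energies both include a correction from a small network taught on like steps at the potential's target DFT level. Barriers count from the separated molecules, as gas-phase electronic energy.

This step has a 9.9 kcal/mol barrier. The blind guess of 13.0 kcal/mol for the barrier lies 3.1 kcal/mol over the calculated value. Next comes a reaction energy of -28.2 kcal/mol between the isolated, relaxed molecules of both sides. The path started from one starting conformer.

The question now is how far each bond has changed at the saddle point, and here GFN2-xTB supplied both the charges and the Wiberg bond orders. The two forming bonds show a bond order of 0.34 for C4-C1 in the transition structure and a bond order of 0.26 for C3-C8. The alkene bond of the substrate has a bond order of 1.41 for C3-C4. Within the diene unit the computation gives a bond order of 1.44 for C1-C7, a bond order of 1.40 for C7-C5 and a bond order of 1.49 for C5-C8. Between the two partners, the substrate has taken up electron density at the saddle point, and the cyclopentadiene has given up electron density at the transition state.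

The geometry of the forming bonds remains. The computed structure has C4-C1 at 2.15 Å at the saddle, set against a C4-C1 distance of 1.57 Å at the product end of the path. The blind guess of 2.15 Å for C4-C1 in the transition structure is exactly the calculated value. The other new bond appears with a C3-C8 distance of 1.58 Å at the path's product end, set beside C3-C8 of length 2.29 Å at the transition state. The guess of 2.32 Å for C3-C8 is 0.03 Å longer than the calculated value. The carbonyl group on the alkene lies away from the diene (exo), and the other approach is not told here.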